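`CC(=O)N[c:4]1o[cH:8][cH:6][cH:9]1.FC(F)[CH:1]=[O:5]`

Which groups sit at the reacting atoms? An acetamido group is attached through its nitrogen to C4 of the furan ring, C8 on the other side of the ring oxygen carries only hydrogen, and a difluoromethyl group stands on the aldehyde carbon C1: `CC(=O)N[c:4]1o[cH:8][cH:6][cH:9]1.FC(F)[CH:1]=[O:5]>>CC(=O)N[C@@:4]12O[C@@H:8]([CH:6]=[CH:9]1)[O:5][C@@H:1]2C(F)F`.

The step drawn here, read from left to right, is a hetero-Diels-Alder reaction of a diene with a heterodienophile.

What must change? Two bonds form, C4-C1 and C8-O5. C1-O5 drops to a single bond, as do C4-C9 and C6-C8, while C9-C6 rises to a double bond. The path followed here is exo, and the reacting atoms form a ring of six atoms at the transition state.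

What would one expect from these structures? The forecaster mistakenly reasoned that the nitrogen lone pair would make C4 the most nucleophilic position of the ring, when that position is in fact C8, at the far end of the diene. It reasoned that the two fluorines would make C1 strongly electrophilic. The forecaster concluded that the barrier should lie beneath that of an unsubstituted furan with a simple aldehyde. The forecaster argued that trading two pi bonds for two sigma bonds should release energy. It thought that losing the stabilisation of the ring and a strong carbonyl pi bond would take back part of that gain. The adduct was expected to lie below the separated molecules.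

How high is the barrier? From here on, unless the sentence names something else, read every energy as electronic energy at ωB97M-V/def2-TZVP on geometries from B3LYP-D3(BJ)/def2-SVP in the gas phase and every barrier as measured from the separated molecules. The calculation arrives at a barrier of 17.7 kcal/mol above the separated molecules, in electronic energy at ωB97M-V/def2-TZVP//B3LYP-D3(BJ)/def2-SVP in the gas phase. The blind forecast of 16.0 kcal/mol for the barrier in electronic energy above the separated molecules at ωB97M-V/def2-TZVP//B3LYP-D3(BJ)/def2-SVP in the gas phase was 1.7 kcal/mol too low, which counts as a hit.

Is that the only way to count? The minimum at the reactant end of the path offers a second starting point, and the same saddle point then carries a barrier of 22.8 kcal/mol above the complex of the two partners, in electronic energy at ωB97M-V/def2-TZVP//B3LYP-D3(BJ)/def2-SVP in the gas phase. The gap between the two zeros can also be stated on its own. Counted from the complex of the two partners the barrier in electronic energy at B3LYP-D3(BJ)/def2-SVP in the gas phase is 8.7 kcal/mol higher than counted from the separated molecules. Keep basis-set superposition in mind: with a double-zeta basis, partners that sit close use each other's basis functions, so the complex and the saddle point both come out a few kcal/mol too low relative to the separated molecules.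

How much depends on the method? The structures now stay fixed while the energies are taken anew. Level after level on the same structures (the saddle point and the minima on both sides, from B3LYP-D3(BJ)/def2-SVP), the barrier in electronic energy above the separated molecules in the gas phase reads 14.7 kcal/mol at B3LYP-D3(BJ)/def2-SVP, 16.7 kcal/mol at M06-2X/6-311+G(d,p), 18.9 kcal/mol at M06-2X/def2-TZVP, 16.2 kcal/mol at ωB97X-D/def2-SVP and 17.7 kcal/mol at ωB97M-V/def2-TZVP. Shift by shift, from B3LYP-D3(BJ)/def2-SVP to ωB97X-D/def2-SVP//B3LYP-D3(BJ)/def2-SVP the barrier, counted from the separated molecules, rises by 1.5 kcal/mol; both barriers are in electronic energy in the gas phase. In the same way, from B3LYP-D3(BJ)/def2-SVP to M06-2X/6-311+G(d,p)//B3LYP-D3(BJ)/def2-SVP the barrier, counted from the separated molecules, rises by 2.0 kcal/mol; both barriers are in electronic energy in the gas phase. Likewise, from B3LYP-D3(BJ)/def2-SVP to M06-2X/def2-TZVP//B3LYP-D3(BJ)/def2-SVP the barrier, counted from the separated molecules, rises by 4.2 kcal/mol; both barriers are in electronic energy in the gas phase.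

Where does the step lead?

The step has a reaction energy that comes to -5.6 kcal/mol between the separate, relaxed molecules of the two sides, in electronic energy at ωB97M-V/def2-TZVP//B3LYP-D3(BJ)/def2-SVP in the gas phase. The blind forecast of -8.0 kcal/mol for the reaction energy in electronic energy between the separate, relaxed molecules of the two sides at ωB97M-V/def2-TZVP//B3LYP-D3(BJ)/def2-SVP in the gas phase was 2.4 kcal/mol too low. The path has a reaction energy that comes to -0.6 kcal/mol between the minima at the two ends of the path, in electronic energy at ωB97M-V/def2-TZVP//B3LYP-D3(BJ)/def2-SVP in the gas phase. The same path shows a reaction energy that comes to 6.9 kcal/mol between the minima at the two ends of the path, in electronic energy at B3LYP-D3(BJ)/def2-SVP in the gas phase.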